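`C=CC[N+:1](=[CH2:4])[O-:5].C[C:8](C(F)(F)F)=[CH2:2]`

Five atoms carry the change: C4, N1 and O5 of `C=CC[N+:1](=[CH2:4])[O-:5]`, and C2 and C8 of `C[C:8](C(F)(F)F)=[CH2:2]`. At the saddle point these reacting atoms form a ring of five, and its shape is exo. Endo and exo go by the alkene's methyl group here, and not by its trifluoromethyl group.

What do the drawn structures ask of these atoms? C4 is a methylene end, doubly bonded to N1, which bears the positive formal charge and the allyl group. O5 bears the negative formal charge. In the other molecule C2 is the methylene end of the alkene, and C8 holds a methyl group and the trifluoromethyl group.

Which bonds are new in `C=CC[N:1]1[CH2:4][CH2:2][C@:8](C)(C(F)(F)F)[O:5]1`? C4-C2 forms and O5-C8 forms. C4-N1 drops to a single bond, and C2-C8 drops to a single bond. Both formal charges are gone in the product, and C8 has become a stereocentre with four different neighbours. The allyl double bond takes no part and stands unchanged on both sides.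

Where do the geometries come from? The saddle point and the minima on both sides were optimised at B3LYP-D3(BJ)/def2-SVP in the gas phase. Every other level named below is a single point on those geometries.

How high is the barrier at the level of the geometries? A convention is needed here: energies are given in electronic energy at B3LYP-D3(BJ)/def2-SVP in the gas phase, unless something else is named, and a barrier is counted from the separated molecules. The climb to the saddle point comes out as a barrier of 2.7 kcal/mol in electronic energy above the separated molecules at B3LYP-D3(BJ)/def2-SVP in the gas phase. For the whole step the calculation finds a reaction energy of -34.9 kcal/mol in electronic energy between the separate, relaxed molecules of the two sides at B3LYP-D3(BJ)/def2-SVP in the gas phase.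

What does the same basis set give when the name of the level carries no dispersion term? The single points yield a barrier of 10.7 kcal/mol in electronic energy above the separated molecules at B3LYP/def2-SVP//B3LYP-D3(BJ)/def2-SVP in the gas phase. Against the geometries' own level, going from B3LYP-D3(BJ)/def2-SVP to B3LYP/def2-SVP//B3LYP-D3(BJ)/def2-SVP, in electronic energy in the gas phase, raises the barrier, counted from the separated molecules, by 7.9 kcal/mol. The step as a whole has a reaction energy of -27.7 kcal/mol in electronic energy between the separate, relaxed molecules of the two sides at B3LYP/def2-SVP//B3LYP-D3(BJ)/def2-SVP in the gas phase.

What comes of exchanging the basis set alone? The answer is a barrier of 2.3 kcal/mol in electronic energy above the separated molecules at B3LYP-D3(BJ)/6-31G(d)//B3LYP-D3(BJ)/def2-SVP in the gas phase. As for the shift, going from B3LYP-D3(BJ)/def2-SVP to B3LYP-D3(BJ)/6-31G(d)//B3LYP-D3(BJ)/def2-SVP, in electronic energy in the gas phase, moves the barrier, counted from the separated molecules, by 0.4 kcal/mol, which counts as about the same. Beside it stands a reaction energy of -37.1 kcal/mol in electronic energy between the separate, relaxed molecules of the two sides at B3LYP-D3(BJ)/6-31G(d)//B3LYP-D3(BJ)/def2-SVP in the gas phase.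

And where both parts of the name are different? Here the saddle point stands at a barrier of 7.1 kcal/mol in electronic energy above the separated molecules at PBE0-D3(BJ)/def2-TZVP//B3LYP-D3(BJ)/def2-SVP in the gas phase. The two sides of the step are separated by a reaction energy of -35.8 kcal/mol in electronic energy between the separate, relaxed molecules of the two sides at PBE0-D3(BJ)/def2-TZVP//B3LYP-D3(BJ)/def2-SVP in the gas phase. Set against the starting level, going from B3LYP-D3(BJ)/def2-SVP to PBE0-D3(BJ)/def2-TZVP//B3LYP-D3(BJ)/def2-SVP, in electronic energy in the gas phase, raises the barrier, counted from the separated molecules, by 4.4 kcal/mol.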